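`[N:2]1([C:6](=[O:1])[CH3:3])[C:5](C)(C)N(CCC[C@H](C)N(c2c3c(cc(c2)OC)cccn3)C(=O)C)C([CH2:4]1)=O`

The five-membered lactam ring, the quinoline ring system with its methoxy group and the chain joining them stay the same on both sides of this step, and only the acetyl group on the ring nitrogen N2 turns. The molecule is this: `[N:2]1([C:6](=[O:1])[CH3:3])[C:5](C)(C)N(CCC[C@H](C)N(c2c3c(cc(c2)OC)cccn3)C(=O)C)C([CH2:4]1)=O` No bond forms or breaks: this is a rotation around the carbon-nitrogen bond of a tertiary amide. The moving part is C6-N2, which joins the acetyl carbon C6, bearing O1 and the methyl carbon C3, to the ring. N2 sits between the methylene carbon C4 and C5, a ring carbon bearing two methyl groups. The origin of both geometries and energies is OrbMol v2, which is a neural network potential.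

A blind forecast came first, and it saw the structures, the kind of step and a remark on the starting form, and no number. The forecaster took the starting rotamer, with the small oxygen O1 facing crowded C5 and the methyl C3 beside open C4, as the comfortable one. It judged that the end pressed C3 against the methyl groups on C5, offset only in part by a small electrostatic gain for O1 near the methylene hydrogens, and so it placed the end uphill. It then reasoned that the barrier lay below that of an unhindered tertiary amide, since crowding from C5 already strained the start and the lactam carbonyl beyond C4 drew electron density from N2. It allowed some steric cost at the saddle, though it thought a perpendicular acetyl group eased the contact with the methyl groups. At the saddle it pictured conjugation lost and N2 pyramidalized, which left the axis at almost a single-bond length.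

Gas-phase electronic energy is meant, counted from the starting minimum. The computation shows a barrier of 18.2 kcal/mol. The path was followed from one initial conformer. The end lies 2.4 kcal/mol above the start, which leaves 15.8 kcal/mol for the reverse step. On the barrier the forecaster gave 15.5 kcal/mol, which is 2.7 kcal/mol too low. For the end minus the start the forecast came to 3.0 kcal/mol, 0.6 kcal/mol too high. OrbMol v2 was fitted to ωB97M-V in def2-TZVPD.

The side of O1 is held by C5 in the first minimum and by C4 in the second minimum. The torsion angle O1-C6-N2-C4 is about 170° in the first minimum, 68° in the transition state and about 0° in the second minimum. The dihedral angle O1-C6-N2-C5 passes from about 5° through -59° in the transition state to about -175°. At the saddle point both groups on N2 lean toward O1, one on each face of the carbonyl plane. C6-N2 passes from 1.36 Å in the first minimum to 1.44 Å in the transition structure and to 1.36 Å in the second minimum. For the axis at the saddle point the forecast stood at 1.45 Å, 0.01 Å too long. The sum of the three bond angles at N2 reads about 340° at the saddle, against 359° in the first minimum and 359° in the second minimum. Within the acetyl group, C6-O1 is 1.22 Å in the first minimum, 1.20 Å in the transition state and 1.22 Å in the second minimum, and C6-C3 moves from 1.51 Å through 1.50 Å at the transition state to 1.51 Å. Only one of the two paths over the top was calculated.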